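Question: what happens to the bonds and to the energy along the path of `O=[S@:3]1[CH2:9][CH:8]=[CH:5][C@H:2](Cc2ccccc2)[O:1]1>>O=[S:3]=[O:1].c1ccc(C/[CH:2]=[CH:5]\[CH:8]=[CH2:9])cc1`?

The ring of the reactant has six atoms, and going round it they are S3, C9, C8, C5, C2 and O1. S3 carries a second oxygen outside the ring, C2 carries a benzyl group, and C8 and C5 share the ring's double bond. As drawn, from left to right, this step is a retro-hetero-Diels-Alder loss of sulfur dioxide from a sultine to a diene. On the right of the arrow stand sulfur dioxide, `O=S=O`, and the diene `C=C/C=C\Cc1ccccc1`.

Laying the two sides against each other, two bonds break, C9-S3 and C2-O1. O1 stays on S3, and the second oxygen stays there as well, so the sulfur leaves with both of its oxygens. The carbons C2, C5, C8 and C9 stay joined as one chain, with the benzyl group on C2. Within that chain C9-C8 rises to a double bond and C5-C2 rises to a double bond, and C8-C5 drops to a single bond. O1-S3 rises to a double bond. At the transition state the reacting atoms form a ring of six atoms, and the shape is endo.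

For the energies that come next, energies are given in electronic energy at B3LYP-D3(BJ)/def2-SVP in the gas phase, unless something else is named, and a barrier is counted from the minimum at the reactant end of the path. By bond order is meant the Wiberg bond order in the IAO basis.

Where does the transition state lie? The transition state comes at 48% of the stretch of the path in which the bonds change. The atoms to look at now are C9, S3, C2 and O1, and at 49% of the stretch of the path in which the bonds change the electronic energy at B3LYP-D3(BJ)/def2-SVP in the gas phase is 24.3 kcal/mol above the minimum at the reactant end of the path, with C9-S3 at 2.32 Å (bond order 0.37), C2-O1 at 2.02 Å (0.35).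

How high is the barrier? The calculation gives a barrier of 24.3 kcal/mol in electronic energy above the minimum at the reactant end of the path at B3LYP-D3(BJ)/def2-SVP in the gas phase. Beside it stands a barrier of 30.0 kcal/mol in electronic energy above the minimum at the reactant end of the path at ωB97M-V/def2-TZVP//B3LYP-D3(BJ)/def2-SVP in the gas phase.

How far have the bond changes come at the transition state? Judged by how far the bond changes have come at the transition state, 59% on average (under 40% early, over 60% late), the transition state is central; the per cent of the stretch says where it lies on the way, which is another measure.

Do C2-O1 and C9-S3 change together or one after the other? Along the path C2-O1 and C9-S3 change together. The path has a single stage.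

The same four atoms, C9, S3, C2 and O1, are the ones to read again, and at 100% of the stretch of the path in which the bonds change the electronic energy at B3LYP-D3(BJ)/def2-SVP in the gas phase is 15.6 kcal/mol above the minimum at the reactant end of the path, with C9-S3 at 2.77 Å (bond order 0.09), C2-O1 at 2.61 Å (0.04).

At 100% of that stretch the path is not yet at its end: the energy there lies 4.1 kcal/mol above the minimum at the product end of the path. The calculation finds a reaction energy of 11.5 kcal/mol in electronic energy between the minima at the two ends of the path at B3LYP-D3(BJ)/def2-SVP in the gas phase.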